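Notes to self on `O=c1nc[nH:7][cH:1][cH:4]1>>O=C1N=C[NH+:7]=[C-:1][CH2:4]1`. Start from the drawing. The reactant `O=c1[cH:4][cH:1][nH:7]cn1` is a six-membered ring holding a carbonyl carbon, two nitrogens and three ring carbons that each bear a hydrogen. C1 carries H1 and sits between N7, which has its own hydrogen, and C4. C4 carries one hydrogen and is bonded on its other side to the carbonyl carbon. In the product `O=C1[CH2:4][C-:1]=[NH+:7]C=N1` the former H1 stands on C4, which is now a saturated carbon with two hydrogens. C1 is left with no hydrogen and a formal negative charge, and N7 is drawn with a formal positive charge.

So the step is a shift of H1 from one carbon to its neighbour. C1-H1 breaks and C4-H1 forms. In the drawing C4-C1 drops to a single bond, and C1-N7 rises to a double bond. At the saddle point C1, H1 and C4 make up a three-membered ring of reacting atoms; N7 lies outside it.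

The geometries, the saddle point's and those of the two minima, were optimised at B3LYP-D3(BJ)/def2-SVP; every other level is a single point on them. A word on conventions: energies are given in electronic energy at B3LYP-D3(BJ)/def2-SVP in the gas phase, unless something else is named, and a barrier is counted from the minimum at the reactant end of the path.

Questions for later use. How high is the barrier for moving H1 across? How far does that number differ among these levels, for this one saddle point? What does the dispersion term do?

Shifts come before the barriers. For the dispersion term, at B3LYP-D3(BJ)/def2-SVP, in electronic energy, the D3(BJ) dispersion term moves the barrier, counted from the minimum at the reactant end of the path, by 0.2 kcal/mol, which counts as about the same. Next level: set against B3LYP-D3(BJ)/def2-SVP, M06-2X/def2-TZVP//B3LYP-D3(BJ)/def2-SVP lowers the barrier, counted from the minimum at the reactant end of the path, by 1.1 kcal/mol, both in electronic energy in the gas phase. Then the remaining level: set against B3LYP-D3(BJ)/def2-SVP, ωB97M-V/def2-TZVP//B3LYP-D3(BJ)/def2-SVP lowers the barrier, counted from the minimum at the reactant end of the path, by 3.0 kcal/mol, both in electronic energy in the gas phase.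

Now the barriers themselves, same order of levels: on the geometries optimised at B3LYP-D3(BJ)/def2-SVP, the saddle point's and those of the minima on both sides, the barrier in electronic energy above the minimum at the reactant end of the path in the gas phase comes to 71.6 kcal/mol at B3LYP-D3(BJ)/def2-SVP, 71.4 kcal/mol at B3LYP/def2-SVP, 70.5 kcal/mol at M06-2X/def2-TZVP and 68.7 kcal/mol at ωB97M-V/def2-TZVP.

The reaction energies get their own paragraph. At the geometry's own level the calculation finds a 53.8 kcal/mol reaction energy in electronic energy between the minima at the two ends of the path at B3LYP-D3(BJ)/def2-SVP in the gas phase. With the dispersion term left out comes a 53.8 kcal/mol reaction energy in electronic energy between the minima at the two ends of the path at B3LYP/def2-SVP//B3LYP-D3(BJ)/def2-SVP in the gas phase. The next single point yields a 52.1 kcal/mol reaction energy in electronic energy between the minima at the two ends of the path at M06-2X/def2-TZVP//B3LYP-D3(BJ)/def2-SVP in the gas phase. The list closes with a 49.4 kcal/mol reaction energy in electronic energy between the minima at the two ends of the path at ωB97M-V/def2-TZVP//B3LYP-D3(BJ)/def2-SVP in the gas phase.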